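`CC(C)(C)O[C:8]1=[C:2](C)[CH2:9][N:3]=[N:5][CH2:7]1`

This case concerns a single ring that gives up two of its atoms. The ring of the reactant has six members, four carbons and two adjacent nitrogens, and N3 and N5 are joined by a double bond. N3 is bonded to the methylene carbon C9, and N5 to the methylene carbon C7, so each nitrogen has one carbon neighbour in the ring. The remaining two ring atoms, C8 and C2, carry the ring's carbon-carbon double bond. C8 is bonded to C7 and bears a tert-butoxy group through its oxygen; C2 is bonded to C9 and bears a methyl group. Neither group stands on a nitrogen or on a methylene carbon: each stands one atom away from a carbon that holds a nitrogen.

The reaction as drawn is `CC(C)(C)O[C:8]1=[C:2](C)[CH2:9][N:3]=[N:5][CH2:7]1>>CC(C)(C)O[C:8]([C:2](C)=[CH2:9])=[CH2:7].[N:5]#[N:3]`. Reading from the left, every ring atom reappears on the right. The two nitrogens leave as one molecule with a triple bond between them. The four carbons stay linked in the chain C7, C8, C2, C9, and this chain is now open, a diene with a methylene group at each end. Two bonds break, one at each nitrogen, and none forms between atoms that were apart. The double bond drawn in the middle of the carbon chain is gone, and a double bond stands at each end of the chain instead. The tert-butoxy group stays on C8, and the methyl group stays on C2, so these two groups end up on the inner carbons of the diene. What remains to be asked is how high the barrier of this one step is.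

Energies are electronic, at B3LYP-D3(BJ)/def2-SVP; the barrier is counted from the minimum at the reactant end of the path; each number in a solvent rests on single points at the gas-phase geometries and is set against the gas phase; 0.5 kcal/mol or less counts as about the same. For this loss of the nitrogen molecule from the ring, the calculation gives a barrier of 11.1 kcal/mol in the gas phase. For acetonitrile, the conductor-like model raises the barrier by 2.2 kcal/mol; SMD raises it by 3.0 kcal/mol. For toluene, the conductor-like model raises the barrier by 1.2 kcal/mol; SMD raises it by 1.7 kcal/mol. Of the two solvents in the conductor-like model, acetonitrile gives the higher barrier, by 1.0 kcal/mol. By charge is meant the IAO charge. The labelled atoms are the ring atoms C2, C7, C8, C9, N3 and N5 as drawn: at them C7-N5 and C9-N3 break, C7-C8 and C2-C9 rise to double bonds, C8-C2 drops to a single bond and N3-N5 rises to a triple bond. At the transition state the labelled atoms bear about as much charge, signs aside, as at the reactant end of the path. Take 100 steps computed alike whose labelled atoms bear about as much charge, signs aside, at the transition state: acetonitrile in the conductor-like model lowers the barrier in 51 of them, leaves it about the same in 33 and raises it in 16; this step is among the 16 with the higher barrier; in SMD acetonitrile raises this step's barrier.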